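Question: for the ring expansion `C[C@@H:6]1C[C@:5]1(O)[N:4]=[C:1]=O>>C[C@@H:6]1C[C:5](O)=[N:4][C:1]1=O`, what do the structures alone suggest about the saddle point and the barrier, and what does the calculation give?

The forecaster thought at once of a migration, in which a carbon of the three-membered ring would shift onto the carbon of the isocyanate group. The forecaster pictured the four reacting atoms as engaged all at once in a tight four-centre arrangement. The forecaster reasoned that the lone pair of the hydroxyl oxygen would push electron density into the breaking bond and weaken it. It reasoned that the isocyanate carbon should be a ready acceptor for the migrating carbon, and that the methyl group would help the shift slightly. The opening of the small ring and the new conjugated system were expected to place the product below the reactant. That should have made the transition state reactant-like, but the forecaster judged that the four-centre geometry would force both partial bonds to be long. The forecaster concluded that the breaking bond would be stretched and that the forming bond would be a little longer than it. The bond progression was expected to be central. For the barrier the forecaster assumed two opposing influences, so a moderate height was expected: the hydroxyl group and the isocyanate group should lower it and the four-centre geometry should raise it.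

Now the structures as drawn. In the reactant `C[C@@H:6]1C[C@:5]1(O)[N:4]=[C:1]=O`, C6 carries the methyl group and belongs to a three-membered ring with C5. C5 carries the hydroxyl group and N4, and N4 continues to C1 of the isocyanate group. In the product `C[C@@H:6]1C[C:5](O)=[N:4][C:1]1=O`, the ring has five atoms. Between the two pictures C6-C5 breaks and C6-C1 forms. C1-N4 drops to a single bond, while C5-N4 rises to a double bond. The reacting atoms C6, C5, N4 and C1 make up a ring of four atoms at the saddle point.

For the geometry there, the calculation gives C6-C5 at 1.93 Å and C6-C1 at 2.20 Å at the transition state. A word on definitions is needed next: the bond orders are of Wiberg's kind, in the IAO basis and the charges are IAO charges, at B3LYP-D3(BJ)/def2-SVP on the data set's geometries. On the bond that breaks, the calculation gives a C6-C5 bond order of 0.41 at the transition state, and on the bond that forms, a C6-C1 bond order of 0.30. On the share of each change: C6-C5 stands at 57% of its change in bond order, and C6-C1 stands at 30% of its change in bond order. For the pair, the two forming and breaking bonds have made 43% of their change in bond order on average. The two bonds to nitrogen show a C1-N4 bond order of 1.53 and a C5-N4 bond order of 1.07. The charges found by the calculation are a charge of -0.25 e on C6, a charge of 0.47 e on C1 and a charge of 0.43 e on C5.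

The question of height comes next, and its convention is this: unless something else is named, an energy here is an electronic energy at B3LYP-D3/TZVP in the gas phase, and a barrier is counted from the reactant as the data set optimised it on its own. The RGD1 data set gives the energies, at B3LYP-D3/TZVP; ours, on the set's geometries, are the bond orders and charges, at B3LYP-D3(BJ)/def2-SVP; the set assigned the saddle point to this reaction with a trained classifier, and it reports no path followed from it at a DFT level. The data set lists this step in the opposite direction: the side told here as the reactant is the one that it lists as the product, and the barrier told here is counted from the data set's own energies of the saddle point and of that side. For the step as told here the calculation gives a barrier of 43.7 kcal/mol in electronic energy at B3LYP-D3/TZVP in the gas phase (above the reactant as the data set optimised it on its own). Between the two sides it gives a -21.9 kcal/mol reaction energy in electronic energy at B3LYP-D3/TZVP in the gas phase (between the molecules of the two sides, each as the data set optimised it on its own). For the way back it gives a reverse barrier in electronic energy at B3LYP-D3/TZVP in the gas phase (above the product as the data set optimised it on its own) that comes to 65.6 kcal/mol.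

The verdicts come item by item. On the bond that breaks: the blind forecast of 2.00 Å for C6-C5 at the transition state was 0.07 Å too long, which counts as a hit. On the bond that forms: the forecast of 2.15 Å for C6-C1 was 0.05 Å too short, which counts as a hit. On the character of the saddle point: the blind forecast that the transition state would be central holds: this is a central transition state. On the height: the blind forecast of 31.0 kcal/mol for the barrier in electronic energy at B3LYP-D3/TZVP in the gas phase (above the reactant as the data set optimised it on its own) was 12.7 kcal/mol too low.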